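Which bonds have to be made and broken, and between which named atoms, in `CN1[CH2:7][CH:2]=[C:4](c2ccccc2F)[CH2:9]1>>Cn1[cH:7][cH:2][c:4](-c2ccccc2F)[cH:9]1.[H][H]`?

The step drawn here, read from left to right, is a loss of dihydrogen from a five-membered ring (a 1,4-elimination across the ring).

Which bonds go, and which one comes? Two bonds break, H7-C7 and C9-H9, and one forms, H7-H9. The two hydrogens H7 and H9 leave the ring as one molecule, `[H][H]`.

What happens to the carbon skeleton? Its three carbon-carbon bonds all change order and none of them breaks. C7-C2 rises to a double bond, C4-C9 rises to a double bond, and C2-C4 drops to a single bond.

What is the reactant? The molecule `CN1[CH2:7][CH:2]=[C:4](c2ccccc2F)[CH2:9]1` is a five-membered ring of four carbons and one nitrogen, and it holds one carbon-carbon double bond. That double bond joins C2 and C4. The two remaining ring carbons, C7 and C9, are methylene carbons, and each is bonded to the nitrogen. H7 is one of the two hydrogens on C7, and H9 is one of the two hydrogens on C9.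

What does the ring become? The product `Cn1[cH:7][cH:2][c:4](-c2ccccc2F)[cH:9]1` is a pyrrole with the same five ring atoms. Its two carbon-carbon double bonds lie on either side of the nitrogen, and C7 and C9 each keep one hydrogen.

Which groups sit on or next to the reacting atoms? The nitrogen, a neighbour of both C7 and C9, carries a methyl group on both sides of the reaction. C4, the ring neighbour of C9, carries a fluorophenyl group, with the fluorine ortho to the bond that joins the two rings. C2, the ring neighbour of C7, carries one hydrogen. The two carbons that give up hydrogen thus have different surroundings as drawn: C9 stands next to the aryl-bearing carbon, and C7 stands next to the carbon that bears hydrogen.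

How far a bond has come means the share that it has made of its change in Wiberg bond order between the path's two ends; energies are electronic, at B3LYP-D3(BJ)/def2-SVP, in the gas phase, counted from the minimum at the reactant end of the path.

This step's barrier is 45.0 kcal/mol and its reaction energy +1.9 kcal/mol.

The saddle point has H7-H9 at 1.12 Å (bond order 0.39), H7-C7 at 1.52 Å (bond order 0.47) and C9-H9 at 1.48 Å (bond order 0.49).

45%: so far, on the mean, the three forming and breaking bonds have come at the saddle point; over 128 steps of the class, computed alike, the median is 47%, and the middle eight tenths run from 45% to 55%: this step lies at the lower edge of that span.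

Cut in two at their median reaction energy, +10.1 kcal/mol, these steps part so: the less uphill half has its saddle points at a median of 45%, the other half at 48%: in this class the bonds have come less far at the saddle points of the less uphill steps; this step is of the less uphill half.

Three classes, computed alike and ordered by their median reaction energies, each with that median and, behind it, the median of how far the bonds have come at its saddle points: 166 steps of the kind a 1,3-dipolar cycloaddition of a nitrile ylide to an alkene: -61.9 kcal/mol, 23%; 2,117 steps of the kind a Claisen-type [3,3]-sigmatropic rearrangement of an allyl vinyl or allyl aryl ether, sulfide or amine: -16.3 kcal/mol, 44%; this step's own class, 128 steps: +10.1 kcal/mol, 47%. At the more reliable ωB97M-V/def2-TZVP the median reaction energy for the 1,3-dipolar cycloaddition of a nitrile ylide to an alkene would be about -70 kcal/mol in place of -61.9 kcal/mol.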